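`COC/[N:9]=[C:7](\C)[O:6][C:4](C)=O>>COC[N:9]([C:7](C)=[O:6])[C:4](C)=O`

`C[C:4](=O)[O:6]/[C:7](C)=[N:9]/C1CC1>>C[C:4](=O)[N:9](C1CC1)[C:7](C)=[O:6]`

Read from left to right, both reactions drawn here are of one class: each is a Mumm rearrangement.

The two structures differ at one position, the group on N9: the methoxymethyl member carries a methoxymethyl group there, joined through its methylene carbon, and the cyclopropyl member carries a cyclopropyl group, joined through a ring carbon. The remainder of the drawing is common to both. In each reactant, N9 is double-bonded to C7; C7 bears a methyl group and is singly bonded to O6; and O6 bears an acetyl group whose carbonyl carbon is C4. In both reactions, N9-C4 forms and O6-C4 breaks, which carries the acetyl group from oxygen to nitrogen. C7-O6 rises to a double bond, and C7-N9 drops to a single bond. The varied group stands directly on N9, the atom that gains the new bond to C4, and none of its own bonds forms or breaks. Each product is an imide: N9 bears two acetyl groups, one containing C7 and the other C4, and keeps its methoxymethyl group in the methoxymethyl member and its cyclopropyl group in the cyclopropyl member.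

One set of geometries, from the gas phase, serves both media; either member's barrier starts from the reactant at its lowest located minimum; the kind of energy and the level stay the same throughout: electronic energy, at B3LYP-D3(BJ)/def2-SVP; gaps of 1.0 kcal/mol or less are left uncalled.

The methoxymethyl member's barrier stands at 16.4 kcal/mol and the cyclopropyl member's at 20.2 kcal/mol in the gas phase; the gap is 3.8 kcal/mol, and the lower barrier is the methoxymethyl member's.

The methoxymethyl member comes to a barrier of 16.3 kcal/mol in a conductor-like polarizable continuum model of toluene, the cyclopropyl member to one of 19.6 kcal/mol: the methoxymethyl member has the lower barrier, by 3.3 kcal/mol.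

Going from the gas phase to the conductor-like model of toluene, the barrier of the methoxymethyl member moves by -0.1 kcal/mol, that of the cyclopropyl member by -0.6 kcal/mol; the cyclopropyl member's barrier less the methoxymethyl member's makes a gap of +3.8 kcal/mol before the change and of +3.3 kcal/mol after, a move of 0.5 kcal/mol.

Over 136 counted pairs, made of 109 reactions of this class, by size, the median move is 0.3 kcal/mol for a barrier and 0.3 kcal/mol for a gap, and eight gaps of ten move by 0.5 kcal/mol or less; 70 of the pairs have a gap that is called in the gas phase: in the conductor-like model of toluene the order is kept in 61 of these, turned round in none and too close to call in 9; this pair is one of those counted.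

Should a further pair of this class come up, the estimate of the gap in the conductor-like model of toluene is the gap in the gas phase, to within 0.5 kcal/mol in eight cases of ten; a barrier by itself moves by 0.3 kcal/mol in the median, no further than a gap (0.3 kcal/mol); the 0.5 kcal/mol comes from the spread of the gaps' moves and says nothing of the error of the continuum model.

This pair's gap moves by 0.5 kcal/mol, within the allowance of 0.5 kcal/mol; the methoxymethyl member has the lower barrier in the gas phase and in the conductor-like model of toluene alike: the order holds.

How often such an estimate holds was counted on some computed cases of the class; for further cases it may hold less often.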